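The forecaster had before it the drawn reactant `C=COC/C=C/c1ccc(C)cc1`, the drawn product `C=C[C@H](CC=O)c1ccc(C)cc1` and the list of bonds that change; no geometry and no energy of the saddle point was available to it. The labelled reaction is `Cc1ccc(/[CH:3]=[CH:9]/[CH2:2][O:5][CH:8]=[CH2:6])cc1>>Cc1ccc([C@@H:3]([CH2:6][CH:8]=[O:5])[CH:9]=[CH2:2])cc1`. From the drawing alone the connectivity is plain. The vinyl carbon C6 is joined to C8, C8 to O5, O5 to the methylene carbon C2, C2 to C9, and C9 to C3, which bears the para-methylphenyl group. C6-C3 forms and O5-C2 breaks. C8-O5 rises to a double bond and C2-C9 rises to a double bond. C6-C8 drops to a single bond and C9-C3 drops to a single bond. The product is an aldehyde with a terminal vinyl group, and C3 is now a stereocentre carrying four single bonds.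

The forecaster reasoned that the six atoms would rearrange through a chair-shaped ring needing neither a catalyst nor a charged intermediate. It expected the barrier to lie in the range usual for rearrangements of this kind. The forecaster argued that the aryl group on C3 would act in two opposing ways. Conjugation of the ring with the double bond between C9 and C3 should be given up as C3 turns tetrahedral, and that loss was expected to push the barrier up. The forecaster thought that the benzylic position would stabilise partial radical or allylic character at C3. The remote methyl group was expected to change the outcome hardly at all. On balance the forecaster concluded that the barrier would stand slightly above that of the unsubstituted parent. For the geometry, the forecaster pictured a stretched carbon-oxygen bond, and it thought that the aryl group would keep the new carbon-carbon contact the longer of the two. With both partial bonds expected to be about midway in their change, the forecaster judged that the transition state would be central.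

The optimised saddle point is a chair ring of six atoms with a single imaginary frequency of 399i cm-1. Across the closing gap it has a C6-C3 distance of 2.39 Å at the transition state; the forecast of 2.35 Å for C6-C3 is 0.04 Å shorter than the calculated value and counts as a hit. The ether linkage stands at an O5-C2 distance of 2.00 Å, beside an O5-C2 distance of 1.42 Å at the reactant end of the path. On this second length, the blind forecast of 1.95 Å for O5-C2 at the transition state is 0.05 Å shorter than the calculated value and counts as a hit.

How far each bond has come is a matter of bond orders, and the charges are IAO charges and the bond orders are of Wiberg's kind, in the IAO basis, at B3LYP-D3(BJ)/def2-SVP. In these terms C6-C3 has made 30% of its change in bond order at the transition state, while O5-C2 has made 61% of its change in bond order. The two bonds are thus less evenly advanced than the forecaster expected, with C6-C3 short of midway and O5-C2 past it. Over the pair, the two forming and breaking bonds have made 45% of their change in bond order on average. The blind forecast that the transition state would be central holds: the transition state is central.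

The energy remains, and what follows is electronic energy at ωB97M-V/def2-TZVP on geometries from B3LYP-D3(BJ)/def2-SVP in the gas phase wherever nothing else is named, with each barrier counted from the reactant at its lowest located minimum. The climb from the ether comes out as a barrier of 33.2 kcal/mol in electronic energy above the reactant at its lowest located minimum at ωB97M-V/def2-TZVP//B3LYP-D3(BJ)/def2-SVP in the gas phase. As to its height, the blind forecast of 29.0 kcal/mol for the barrier in electronic energy above the reactant at its lowest located minimum at ωB97M-V/def2-TZVP//B3LYP-D3(BJ)/def2-SVP in the gas phase lies 4.2 kcal/mol under the calculated value.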